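Let me set down the step as drawn: `C1CN(c2cc(NC(=O)c3c(OCC)nc4c(n3)cccc4)cc(CN3CCNCC3)[c:5]2[O-:7])CCN1.[Br:1][CH2:6]C=C>>C1N(CCNC1)Cc1[c:5](c(N2CCNCC2)cc(NC(c2nc3c(nc2OCC)cccc3)=O)c1)[O:7][CH2:6]C=C.[Br-:1]`.

O7-C6 has to form. C6-Br1 has to break. That makes one new bond and one lost bond, and I fix those two as my targets. What happens here is a displacement of halide from an alkyl halide by an aryloxide.

Now the neighbours of the reacting atoms. O7 carries the negative charge and sits on the ring carbon C5. Both ring positions beside C5 bear groups. One holds a piperazine ring through its nitrogen. The other holds a piperazine ring through a methylene link. The position opposite C5 bears the amide nitrogen. C6 is a methylene carbon, and it holds Br1 and a vinyl group.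

I have my questions. How long are the two bonds at the transition state? How far has each one changed there? How do the three atoms line up? Which partner gives up electrons? How high does the barrier lie?

I want the outer pictures for scale. The reactant has C6-Br1 measuring 1.98 Å at the reactant end of the path, and the product has O7-C6 of length 1.45 Å at the path's end.

Now the saddle structure. I find an O7-C6 distance of 2.10 Å and C6-Br1 at 2.47 Å at the saddle point.

Next, how far each bond has changed, and I note the convention: GFN2-xTB yielded charges and Wiberg bond orders. I read a bond order of 0.25 for O7-C6 at the transition state and a bond order of 0.47 for C6-Br1. The bond from the ring to the oxygen enters too, with a bond order of 1.32 for C5-O7.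

What about the line through C6? The three atoms make an angle O7-C6-Br1 of 164° at the saddle point.

Which partner supplies the electrons? The substrate has given up charge at the transition state, and the allyl bromide has taken up charge at the transition state.

One convention before the energy: the measure is gas-phase electronic energy, from the complex of both partners, if nothing else is said. The source of both geometries and energies is OrbMol v2 (a neural network potential).

I come to the last question, the height. The calculation yields a 13.2 kcal/mol barrier. The barrier comes from a single initial conformer. The potential was fitted to ωB97M-V with def2-TZVPD.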